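`CC(C)/[CH:3]=[S+:5]/[O-:6].C[CH:7]=[CH2:1]>>CC(C)[C@H:3]1[S:5][O:6][CH2:1][C@@H:7]1C`

`CC(C)/[CH:3]=[S+:5]/[O-:6].O=C[CH:7]=[CH2:1]>>CC(C)[C@H:3]1[S:5][O:6][CH2:1][C@@H:7]1C=O`

One class holds both reactions shown: taken from left to right as drawn, either one is a 1,3-dipolar cycloaddition of a sulfine (a thiocarbonyl oxide) to an alkene.

Both reactions start from the same sulfine, and the same five atoms take part in both. On the left-hand side of the methyl member and of the formyl member stand two separate molecules. One is the sulfine, with an isopropyl group and a hydrogen on C3, a double bond from C3 to S5, and O6 on S5, drawn with a positive charge on S5 and a negative one on O6. The other is an alkene with its double bond between C7 and C1, where C1 is a methylene end. On the right-hand side stands one neutral molecule, a five-membered ring that runs C3, S5, O6, C1, C7 and back to C3. Two bonds are new there: C3-C7 forms and O6-C1 forms. No bond is gone outright, but two double bonds are: C3-S5 drops to a single bond and C7-C1 drops to a single bond. The one group that changes stands on C7: a methyl group in the methyl member, a formyl group in the formyl member. On the left-hand side it sits on the alkene carbon C7, directly on an atom whose bonds change. On the right-hand side it sits on that same atom, now a ring carbon bonded to C3.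

Both reaction energies are defined alike: the difference between the separate, relaxed molecules of the two sides, with the left-hand side subtracted; the reaction energies compared are electronic ones, from the single level B3LYP-D3(BJ)/def2-SVP; the four numbers rest on the structures optimised in the gas phase; reaction energies are ranked with their signs, the more negative being the lower, and not ranked at 1.0 kcal/mol or less apart. In the gas phase the reaction energy of the methyl member is -43.9 kcal/mol and that of the formyl member -40.5 kcal/mol; the two differ by 3.4 kcal/mol, with the methyl member the lower. The reaction energies in a conductor-like polarizable continuum model of acetonitrile are -40.9 kcal/mol (the methyl member) and -37.0 kcal/mol (the formyl member): a difference of 3.9 kcal/mol, and the methyl member lies lower. Subtracting the methyl member's reaction energy from the formyl member's gives the energy of a formal exchange: the formyl member's reaction forwards, the methyl member's backwards. From the gas phase to the conductor-like model of acetonitrile, +3.0 kcal/mol is the shift of the methyl member's reaction energy and +3.5 kcal/mol that of the formyl member's; the difference was +3.4 kcal/mol and becomes +3.9 kcal/mol: a change of 0.5 kcal/mol. For 480 pairs from 376 reactions of the class, the median shift of a reaction energy is 3.4 kcal/mol in size, the median change of a difference 0.6 kcal/mol; eight in ten differences change by 1.1 kcal/mol or less; of 374 pairs with a lower member in the gas phase, that member is still the lower in the conductor-like model of acetonitrile in 338, the other one in none, and the call is too close in 36; this pair is part of that count. On a further pair from this class, take the difference in the conductor-like model of acetonitrile to be its value in the gas phase: within 1.1 kcal/mol of that value eight times out of ten; the ranking is kept in 338 of 374 ranked pairs; single reaction energies are shifted at least twice as much, 3.4 kcal/mol against 0.6 kcal/mol in the median; the 1.1 kcal/mol reflects how the differences scatter, not how accurate the continuum model is. In this pair the difference changes by 0.5 kcal/mol, within the rule's 1.1 kcal/mol; in the gas phase as in the conductor-like model of acetonitrile, the lower reaction energy belongs to the methyl member.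

How often such an estimate holds was counted on some computed cases of the class; for further cases it may hold less often.

A basis as small as def2-SVP describes oxidised sulfur poorly. On the same geometries the more reliable ωB97M-V/def2-TZVP gives gas-phase reaction energies of -35.3 kcal/mol for the methyl member and -32.5 kcal/mol for the formyl member.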